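Which bonds have to be made and which broken, atom label by atom label, in `C1CC[CH:6]=[N+:7]([O-:3])C1.C[N:1]=[CH2:9]>>C[N:1]1[C@H:6]2CCCC[N:7]2[O:3][CH2:9]1`?

As drawn, from left to right, this step is a 1,3-dipolar cycloaddition of a nitrone to an imine.

Two bonds form, C6-N1 and O3-C9, and both are new on the product side. C6-N7 drops to a single bond, and N1-C9 drops to a single bond. Neither pair of atoms comes apart, and no bond breaks as drawn.

What are the two molecules on the left? `[O-:3][N+:7]1=[CH:6]CCCC1` is a nitrone in a ring of six atoms: N7, C6 and four methylene carbons. N7 bears a formal positive charge, and O3, bonded to N7 alone, bears a formal negative charge. C6 carries one hydrogen. `[CH2:9]=[N:1]C` is the imine, with a methyl group on N1 and a methylene end at C9.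

What stands on the right? `C[N:1]1[CH2:9][O:3][N:7]2CCCC[C@H:6]12` is one molecule without formal charges, with two rings that share C6-N7. The new ring has five atoms: N1, C6, N7, O3 and C9.

What sits at the reacting atoms in the product? C6 bears N1, N7, a ring carbon and one hydrogen, and it is drawn as a stereocentre. N1 has three carbon neighbours: the methyl group, C6 and C9. C9 is a methylene carbon.

One set of geometries, optimised at B3LYP-D3(BJ)/def2-SVP, serves both levels; all energies are electronic energies in the gas phase; each reaction energy is taken between the separate, relaxed molecules of the two sides.

This step's reaction energy is -25.4 kcal/mol at B3LYP-D3(BJ)/def2-SVP and -28.9 kcal/mol at ωB97M-V/def2-TZVP; that is a shift of -3.5 kcal/mol.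

Within the class, over 73 counted steps, the same change of level shifts the reaction energy by -2.9 kcal/mol in the median, by -5.4 kcal/mol to -1.5 kcal/mol in eight of ten; among those counted, this step lies inside that span.

Given a further step of the class, its reaction energy at B3LYP-D3(BJ)/def2-SVP less 2.9 kcal/mol stands for the one at ωB97M-V/def2-TZVP; 2.5 kcal/mol is the margin (how far that span reaches from its median); the margin tells how well the one level can stand in for the other in this class, not how accurate either is.

This step by the rule: -25.4 kcal/mol less 2.9 kcal/mol comes to -28.3 kcal/mol, where ωB97M-V/def2-TZVP gives -28.9 kcal/mol, 0.6 kcal/mol away, inside the margin.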